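The ring of atoms in which the bonds change has five members at the transition state of `CCC/[C:9](C)=[S+:7]/[O-:6].C[C:1]#[CH:3]>>CCC[C@:9]1(C)[S:7][O:6][C:1](C)=[CH:3]1`: C9, S7 and O6 from one partner, C1 and C3 from the other. One partner, `CCC/[C:9](C)=[S+:7]/[O-:6]`, is a sulfine: C9 carries a propyl group and a methyl group and is doubly bonded to S7, and S7 carries O6. As drawn, S7 bears a formal positive charge and O6 a formal negative one, and the chain of C9, S7 and O6 is a three-atom unit with C9 and O6 as its ends. The other partner, `[CH:3]#[C:1]C`, is propyne: its triple bond joins C3, which carries the hydrogen, to C1, which carries the methyl group.

The product, `CCC[C@@:9]1(C)[CH:3]=[C:1](C)[O:6][S:7]1`, shows how these pieces meet. C9 is bonded to C3 and O6 to C1, so the two ends of the three-atom unit attach across the triple bond, with the oxygen end on the methyl-bearing carbon. Two bonds form, C9-C3 and O6-C1, and none breaks. C9-S7 drops to a single bond, and C3-C1 drops to a double bond. The formal charges on S7 and O6 are gone in the product, where S7 has two single bonds, one to C9 and one to O6. The hydrogen stays on C3, and the methyl groups stay on C9 and C1. Every atom of the two partners ends up in the product, a ring of five atoms as drawn, which reads C9, S7, O6, C1, C3 around its edge. C9 now has four different substituents, namely propyl, methyl, S7 and C3, and is a stereocentre with one configuration drawn.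

How high is the barrier of this step? No structure was relaxed in a solvent: each number there rests on single points at the gas-phase geometries and is set against the gas phase; energies are electronic, at B3LYP-D3(BJ)/def2-SVP, the barrier counted from the complex of the two partners; 0.5 kcal/mol or less counts as about the same. For this step the calculation finds a barrier of 21.3 kcal/mol in the gas phase. Acetonitrile raises the barrier by 1.6 kcal/mol in the conductor-like model and raises it by 1.2 kcal/mol in SMD. Toluene raises the barrier by 0.9 kcal/mol in the conductor-like model and raises it by 0.5 kcal/mol in SMD: the second counts as about the same as in the gas phase. In the conductor-like model the barrier comes out 0.7 kcal/mol higher in acetonitrile than in toluene. Charges are IAO charges. The labelled atoms are C9, S7, O6, C1 and C3 of the drawn reaction: C9-C3 and O6-C1 form, C9-S7 drops to a single bond, C3-C1 drops to a double bond, and S7-O6 stands as a single line on both sides. Signs aside, the labelled atoms bear 0.29 e less charge at the transition state than at the reactant end of the path. Of every 100 steps computed alike whose labelled atoms bear over 0.10 e less charge, signs aside, at the transition state, acetonitrile in the conductor-like model lowers the barrier in 30, leaves it about the same in 35 and raises it in 35: this step is one of the 35 with the higher barrier; in SMD acetonitrile raises this step's barrier.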